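Student: Here is the reaction: `C[N-:7][N+:8]#[C:9]c1ccccc1.COC(=O)[C:6]#[N:5]>>COC(=O)[c:6]1[n:7](C)[n:8][c:9](-c2ccccc2)[n:5]1`. How does it run, from the two molecules on the left to the ring on the right?

Tutor: Start with the bonds, C9-N5 and N7-C6. Both are new. C9-N5 forms between the carbon that carries the phenyl ring and the nitrogen of the cyano group, and N7-C6 forms between the nitrogen that carries the methyl group and the cyano carbon. The drawing shows no bond that breaks outright. Two further bonds are drawn differently on the two sides: C9-N8 stands triple in `C[N-][N+]#Cc1ccccc1`, N5-C6 stands triple in `COC(=O)C#N`, and in `COC(=O)c1nc(-c2ccccc2)nn1C` both lie in the ring.

Now go through the partners atom by atom. In the first molecule N7 carries a formal negative charge and its neighbour N8 a formal positive charge. N8 is bonded to C9, so N7, N8 and C9 make a chain of three atoms with N7 and C9 at its ends. In the second molecule C6 is bonded to the ester group and to N5. The two ends of the chain, N7 and C9, are the atoms that take up C6 and N5. The right-hand side of the drawing has a five-membered ring. Going round it, one meets C6, N7, N8, C9 and N5, and then C6 again. In that ring the methyl group is on N7, the phenyl ring on C9 and the ester group on C6.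

As drawn, from left to right, this step is a 1,3-dipolar cycloaddition of a nitrile imine to a cyano group.

Two things are open: where the transition state lies, and how the two new bonds share the change. Two conventions come along for the walk. The level is B3LYP-D3(BJ)/def2-SVP in the gas phase, the energies are given in electronic energy and a barrier is counted from the complex of the two partners, unless something else is named. Bond orders are Wiberg bond orders in the IAO basis.

Where does the transition state lie? The transition state is reached at 32% of the stretch of the path in which the bonds change. Take C9-N5 and N7-C6 there: 32% of the way along the stretch of the path in which the bonds change, the electronic energy at B3LYP-D3(BJ)/def2-SVP in the gas phase lies 8.6 kcal/mol above the complex of the two partners; C9-N5 measures 2.18 Å (bond order 0.25), N7-C6 measures 2.24 Å (0.23). The climb amounts to a barrier of 8.6 kcal/mol at B3LYP-D3(BJ)/def2-SVP in the gas phase, in electronic energy, above the complex of the two partners. Beside it stands a barrier of 9.6 kcal/mol at ωB97M-V/def2-TZVP//B3LYP-D3(BJ)/def2-SVP in the gas phase, in electronic energy, above the complex of the two partners.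

How far have the bond changes come at that point? Judged by how far the bond changes have come at the transition state, 18% on average (under 40% early, over 60% late), the transition state is early; the per cent of the stretch says where it lies on the way, which is another measure. Which of C9-N5 and N7-C6 has come further there? C9-N5 and N7-C6 are about equally far along at the transition state.

And along the whole stretch, do these two bonds change together or one after the other? Along the path C9-N5 and N7-C6 change together. C9-N5 is half changed at 59% of the stretch of the path in which the bonds change, and N7-C6 is half changed at 61% of that stretch.

Take C9-N5 and N7-C6 again: 99% of the way along the stretch of the path in which the bonds change, the electronic energy at B3LYP-D3(BJ)/def2-SVP in the gas phase lies 61.2 kcal/mol below the complex of the two partners; C9-N5 measures 1.42 Å (bond order 1.23), N7-C6 measures 1.39 Å (1.21). From the point at 99% of that stretch the energy has 21.9 kcal/mol yet to fall to the minimum at the product end of the path. The calculation gives a reaction energy of -83.1 kcal/mol at B3LYP-D3(BJ)/def2-SVP in the gas phase, in electronic energy, between the minima at the two ends of the path.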